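`[CH:8]#[N+:5][CH2-:4].c1coc(C[C:1]#[CH:7])n1`

Notes on what sits at the reacting atoms, as drawn. In the ylide, C8 bears one hydrogen, C4 is a methylene end with the formal negative charge, and N5 between them has the formal positive charge. In the alkyne, C7 is the terminal carbon with one hydrogen, and C1 bears a methylene linker that runs to an oxazole ring, attached at the ring carbon between oxygen and nitrogen. The reaction as drawn: `[CH:8]#[N+:5][CH2-:4].c1coc(C[C:1]#[CH:7])n1>>c1coc(C[C:1]2=[CH:7][CH:8]=[N:5][CH2:4]2)n1`. The step drawn here, read from left to right, is a 1,3-dipolar cycloaddition of a nitrile ylide to an alkyne. Two bonds form. C8-C7 forms between the two carbons that each bear one hydrogen. C4-C1 forms between the methylene end and the substituted alkyne carbon. What is new in the product is a neutral five-membered ring running C1, C7, C8, N5, C4. Its double bonds are C7-C1, a triple bond in the alkyne, and the one between C8 and N5. C1 now bears C4, C7 and the linker to the oxazole. Barriers from the complex of the two partners, in electronic energy, in the gas phase, on geometries optimised at B3LYP-D3(BJ)/def2-SVP. At B3LYP/def2-SVP this step's barrier is 14.6 kcal/mol, at B3LYP-D3(BJ)/def2-SVP 12.0 kcal/mol: a move by -2.6 kcal/mol. Computed alike, 61 steps of its class show a median move of -1.7 kcal/mol; eight of ten of those steps lie between -2.8 kcal/mol and +0.2 kcal/mol: this step lies inside that span. The median move of the class, -1.7 kcal/mol, falls short of the allowance in size, so the allowance weighs more; for a next step of this class computed alike, add the class's median to its barrier at B3LYP/def2-SVP and allow 1.9 kcal/mol either way for the barrier at B3LYP-D3(BJ)/def2-SVP: of the steps counted, eight of ten or more bear that out. With nothing added this step's barriers at B3LYP/def2-SVP and at B3LYP-D3(BJ)/def2-SVP lie 2.6 kcal/mol apart; after the median is added the sum, 12.9 kcal/mol, stands 0.9 kcal/mol away, within the allowance. This step is one of the 61 steps counted.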